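Look first at what sits around the reacting atoms in `Clc1ccc([C:4]#[CH:3])cc1.C[BH:9]C>>C[B:9](C)[C:4](c1ccc(Cl)cc1)=[CH2:3]`. C4 carries a benzene ring bearing chlorine, C3 carries a single hydrogen, and B9 carries two methyl groups beside H9. Two bonds form, C4-B9 and C3-H9, and one breaks, B9-H9. C4-C3 is drawn triple on the left and double on the right.

The step drawn here, read from left to right, is a hydroboration of an alkyne by a free monomeric borane, boron and hydrogen adding to one side over four centres. Partner A is `[CH:3]#[C:4]c1ccc(Cl)cc1`, which bears C3 and C4, and partner B is `C[BH:9]C`, which bears H9 and B9.

Three questions open from this drawing. How long are the three bonds at the saddle point, how far has each come, and does either new bond stand ahead of the other? The optimised structure has 1.80 Å for C4-B9 and 1.73 Å for C3-H9 and 1.26 Å for B9-H9 at the transition state. Partner B starts out with B9-H9 measuring 1.22 Å at the reactant end of the path, and the path closes with C4-B9 measuring 1.58 Å at the product end of the path and C3-H9 measuring 1.09 Å.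

How far has each bond travelled through its own change? For this, the bond orders are of Wiberg's kind, in the IAO basis and the charges are IAO charges, at B3LYP-D3(BJ)/def2-SVP. Taking the new bonds in turn, C4-B9 stands at 49% of its change in bond order at the transition state, and C3-H9 stands at 17% of its change in bond order. For the bond that breaks, B9-H9 stands at 27% of its change in bond order. Set side by side, at the transition state, C4-B9 is further along than C3-H9, and C4-B9 is further along than B9-H9 at the transition state.

Where does the saddle point lie between the two ends of the path? On average the three forming and breaking bonds stand at 31% of their change in bond order at the transition state, and the transition state is early. Does the path break into stages? The path has a single stage.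

Which partner gives electrons as these bonds change? Partner A has given up 0.18 e of charge at the transition state, and partner B has taken up 0.18 e of charge at the transition state. Beside this stand the frontier orbitals: the gap from the HOMO of partner B to the LUMO of partner A at B3LYP-D3(BJ)/def2-SVP, 7.0 eV, is larger than the gap from the HOMO of partner A to the LUMO of partner B at B3LYP-D3(BJ)/def2-SVP, 5.8 eV.

What does it cost to bend each partner into shape? Energies enter here: unless the sentence names something else, read every energy as electronic energy at ωB97M-V/def2-TZVP on geometries from B3LYP-D3(BJ)/def2-SVP in the gas phase and every barrier as measured from the complex of the two partners. For the two partners, the electronic distortion energy of partner A at B3LYP-D3(BJ)/def2-SVP in the gas phase, 6.9 kcal/mol, is smaller than that of partner B, 18.8 kcal/mol. Against that cost stands an electronic interaction energy of -23.4 kcal/mol between the two distorted partners at the transition state at B3LYP-D3(BJ)/def2-SVP in the gas phase.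

How high is the climb from the complex? The calculation gives a barrier of 8.5 kcal/mol above the complex of the two partners, in electronic energy at ωB97M-V/def2-TZVP//B3LYP-D3(BJ)/def2-SVP in the gas phase. And where does the step end? It ends with a reaction energy of -43.8 kcal/mol between the minima at the two ends of the path, in electronic energy at ωB97M-V/def2-TZVP//B3LYP-D3(BJ)/def2-SVP in the gas phase.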